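`CO[C:4]1=[CH:3][C@@H:5]2[C:7](=O)[O:10][C@H:6]1[C:1](OC)=[C:8]2C>>CO[c:4]1[cH:3][cH:5][c:8](C)[c:1](OC)[cH:6]1.O=[C:7]=[O:10]`

`CO[C:4]1=[CH:3][C@@H:5]2[C:7](=O)[O:10][C@H:6]1[C:1](C(F)(F)F)=[C:8]2C>>CO[c:4]1[cH:3][cH:5][c:8](C)[c:1](C(F)(F)F)[cH:6]1.O=[C:7]=[O:10]`

One class holds both reactions shown: taken from left to right as drawn, either one is a retro-Diels-Alder loss of carbon dioxide from the bicyclic adduct of a 2-pyrone and an alkyne.

Whichever member you pick, the core of the job is the same. The left-hand side is one molecule: a carbon ring of C1, C3, C4, C5, C6 and C8, bridged between C5 and C6 by the carbonyl carbon C7 and the oxygen O10. C3-C4 and C8-C1 are drawn as the two double bonds of that ring. The right-hand side is two molecules: carbon dioxide, made up of C7, O10 and the carbonyl oxygen, and a substituted benzene built from the same ring carbons.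

Two bonds are gone: C5-C7 and C6-O10. No two atoms are joined on the right that were apart on the left. C7-O10 rises to a double bond. In the ring, C5-C3, C5-C8, C4-C6 and C6-C1 gain double-bond character, and C3-C4 and C8-C1 become bonds of the benzene ring.

The one change from reaction to reaction is the group on C1: a methoxy group in the methoxy member, a trifluoromethyl group in the trifluoromethyl member. The methoxy group on C4 belongs to both. On the left, C1 is bonded to C6, which puts the changed group next to an atom of the broken C6-O10 bond. On the right, it stands on the benzene ring at C1, between C6 and the methyl-bearing C8.

The four numbers rest on the structures optimised at B3LYP-D3(BJ)/def2-SVP; either member's reaction energy is a difference between the separate, relaxed molecules of the two sides: right-hand side less left-hand side; what is compared throughout is the electronic reaction energy in the gas phase; two reaction energies within 1.0 kcal/mol of each other are too close to call; otherwise the more negative one is named as the lower.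

For the reaction energy at B3LYP-D3(BJ)/def2-SVP the calculation returns -48.5 kcal/mol for the methoxy member and -44.2 kcal/mol for the trifluoromethyl member; the two differ by 4.3 kcal/mol, with the methoxy member the lower.

The reaction energies at B3LYP-D3(BJ)/def2-TZVP are -53.5 kcal/mol (the methoxy member) and -49.2 kcal/mol (the trifluoromethyl member); the two differ by 4.3 kcal/mol, with the methoxy member the lower.

The trifluoromethyl member's reaction energy less the methoxy member's equals the energy of an exchange on paper, in which the trifluoromethyl member's reaction runs forwards and the methoxy member's backwards.

On going from B3LYP-D3(BJ)/def2-SVP to B3LYP-D3(BJ)/def2-TZVP the reaction energy of the methoxy member shifts by -5.0 kcal/mol, the one of the trifluoromethyl member by -5.0 kcal/mol; the difference is +4.3 kcal/mol both times: unchanged to the tenth.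

From 245 reactions of this class 326 pairs were formed and counted: a pair's difference changes by a median of 0.3 kcal/mol, against 5.4 kcal/mol for a reaction energy alone, both as sizes; in eight pairs out of ten the change is 0.5 kcal/mol or less; a lower member can be named at B3LYP-D3(BJ)/def2-SVP in 247 pairs: at B3LYP-D3(BJ)/def2-TZVP the same member is lower in 228, the other in none, and the call is too close in 19; this pair is part of that count.

In the case of one more pair from this class, the difference at B3LYP-D3(BJ)/def2-TZVP can be put equal to the one at B3LYP-D3(BJ)/def2-SVP, a rule that is off by 0.5 kcal/mol or less eight times out of ten; of the 247 ranked pairs the ranking survives in 228; for a single reaction energy the median shift is 5.4 kcal/mol, two times the difference's 0.3 kcal/mol or more; whether either level is right in itself, these counts do not say.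

In this pair the difference is the same to the tenth at both settings, within the rule's 0.5 kcal/mol; at B3LYP-D3(BJ)/def2-SVP as at B3LYP-D3(BJ)/def2-TZVP, the lower reaction energy belongs to the methoxy member.

How often such an estimate holds was counted on some computed cases of the class; for further cases it may hold less often.

The reaction energies are better taken from ωB97M-V/def2-TZVP, which on the same geometries gives -44.8 kcal/mol for the methoxy member and -40.4 kcal/mol for the trifluoromethyl member.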